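`[OH:8][c:4]1[cH:11]cc([cH:9][c:1]1-[c:6]1[c:10](cnc([n:7]1)C(C)(C)C)[S:5]c1n(C)ccn1)C`
`[n:13]1(-[c:12]2[cH:15]ccc3cccc[c:16]32)[n:17]nn[c:19]1[S:18]CC(=O)Nc1c(Cl)cccc1`

The bond to watch is C1-C6, the link between a phenol ring and a pyrimidine ring in `[OH:8][c:4]1[cH:11]cc([cH:9][c:1]1-[c:6]1[c:10](cnc([n:7]1)C(C)(C)C)[S:5]c1n(C)ccn1)C`, compound P. Its counterpart is N13-C12, which ties a tetrazole ring to a naphthalene in `[n:13]1(-[c:12]2[cH:15]ccc3cccc[c:16]32)[n:17]nn[c:19]1[S:18]CC(=O)Nc1c(Cl)cccc1`, compound Q. The source of the structures and energies is OrbMol v2 (a neural network potential). Away from the axis the drawings share few features. Compound P carries a methyl group on the phenol ring, opposite the hydroxy group, and a tert-butyl group on the pyrimidine, between its ring nitrogens, while its sulfur leads to an imidazole ring with a methyl group on nitrogen. In compound Q the sulfur leads instead to a methylene and an amide carbonyl, whose nitrogen carries a chlorophenyl ring. In each the step is a rotation about the bond linking two aromatic rings, through the plane. Around C1-C6 of compound P, C10 bears a sulfur substituent, N7 is bare, C4 bears a hydroxy group and C9 bears a hydrogen. Next to the axis of compound Q, C19 bears a sulfur substituent, N17 is bare, C16 belongs to a fused ring and C15 bears a hydrogen. Laid next to each other, these surroundings share a pattern: each heterocycle offers a sulfur link on one side of the axis and a bare ring nitrogen on the other. Across the axis they part ways, with a single hydroxy-bearing ring in compound P and a fused pair of rings in compound Q. The axis itself differs too, carbon to carbon in compound P and nitrogen to carbon in compound Q, and the heterocycle is six-membered in the first and five-membered in the second.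

Now follow compound P through its turn. In the flat form of compound P C4 lines up with N7, and C9 with C10. The twist about C1-C6 of compound P moves from about 40° through 6° in the transition state to about 40°. The torsion angle C4-C1-C6-C10 of compound P measures -174° at the saddle point. The angle C4-C1-C6 of compound P is 121° at all three points. Keep the labels in view here: H8 is the hydroxy hydrogen on O8, and H9 is the hydrogen on C9. Where C4 of compound P passes N7, H8···N7 closes to 1.65 Å at the saddle. Where C9 of compound P passes C10, H9···S5 closes to 2.39 Å at the saddle point. C4-O8 of compound P turns as well on the way, and a turn about C10-S5 of compound P comes with the motion. Turn next to the energies of this step. Barriers start from the starting minimum, as gas-phase electronic energy. The turn meets a barrier of 4.4 kcal/mol for compound P. Each barrier comes from one starting conformer only. The step of compound P ends 1.1 kcal/mol above its start, leaving a barrier of 3.3 kcal/mol for the way back of compound P. The potential approximates ωB97M-V in def2-TZVPD.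

Compound Q makes the same kind of journey, with the naphthalene swinging past the tetrazole. At the saddle point C19 of compound Q faces C15 and N17 faces C16. At the saddle point the angle between the two ring planes of compound Q comes to 1°; it is about 75° in the form it leaves and about 70° in the form it reaches. Here H15 is the hydrogen on C15, and S18 is the sulfur on C19. On the edge where C19 of compound Q faces C15, the closest contact at the transition state is S18···H15 at 2.25 Å. This turn meets a barrier of 11.1 kcal/mol for compound Q. Counted from the start, the final form of compound Q is 2.1 kcal/mol higher. A single way over the top was located per molecule, and more may exist. Now put the pair side by side. Compound P passes over a barrier 6.7 kcal/mol lower than that of compound Q. Look again at the drawings: a phenol against a naphthalene, a pyrimidine against a tetrazole, and different chains on sulfur. These are different molecules, so a gap in barrier need not come from the axis alone.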